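Two bonds have to be made in `CC[N+:1](=[CH2:2])[O-:3].FC(F)(F)C[C:6]#[CH:5]>>CC[N:1]1[CH2:2][C:6](CC(F)(F)F)=[CH:5][O:3]1`: C2-C6 and O3-C5. No bond breaks outright, yet two drawn bonds change: C2-N1 drops to a single bond, and C6-C5 drops to a double bond. The step drawn here, read from left to right, is a 1,3-dipolar cycloaddition of a nitrone to an alkyne. On the left, N1 carries the ethyl group and a positive formal charge, C2 is its methylene end, and O3 bears the negative formal charge. In the other partner, C5 is the terminal carbon with its hydrogen, and C6 carries the trifluoroethyl group. The new bonds join C2 to C6 and O3 to C5, so N1, C2, C6, C5 and O3 close a five-membered ring in the product, with both formal charges gone.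

The saddle point of this step and the minima on both sides were optimised at B3LYP-D3(BJ)/def2-SVP, and every other level named below is a single point on those geometries. At the saddle point, the reacting atoms form a ring of five atoms. How high is the barrier on these structures, what does each other level give for it, and how far does each value stand from that of the geometry's own level?

Energies are given in electronic energy at B3LYP-D3(BJ)/def2-SVP in the gas phase and a barrier is counted from the separated molecules, unless something else is named. On that footing the calculation gives a 6.7 kcal/mol barrier at B3LYP-D3(BJ)/def2-SVP in the gas phase, in electronic energy, above the separated molecules. A single point that keeps the functional and changes the basis set gives a 6.0 kcal/mol barrier at B3LYP-D3(BJ)/6-31G(d)//B3LYP-D3(BJ)/def2-SVP in the gas phase, in electronic energy, above the separated molecules. Exchanging the functional and keeping the basis set brings a 5.6 kcal/mol barrier at PBE0-D3(BJ)/def2-SVP//B3LYP-D3(BJ)/def2-SVP in the gas phase, in electronic energy, above the separated molecules. A third functional is taken with two other basis sets. One of them yields an 11.8 kcal/mol barrier at M06-2X/6-311+G(d,p)//B3LYP-D3(BJ)/def2-SVP in the gas phase, in electronic energy, above the separated molecules. The other yields a 13.8 kcal/mol barrier at M06-2X/def2-TZVP//B3LYP-D3(BJ)/def2-SVP in the gas phase, in electronic energy, above the separated molecules.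

What energy lies between the separated partners and the product? The geometry's own level assigns a -52.1 kcal/mol reaction energy at B3LYP-D3(BJ)/def2-SVP in the gas phase, in electronic energy, between the separate, relaxed molecules of the two sides. The single point with the changed basis set assigns a -54.2 kcal/mol reaction energy at B3LYP-D3(BJ)/6-31G(d)//B3LYP-D3(BJ)/def2-SVP in the gas phase, in electronic energy, between the separate, relaxed molecules of the two sides, and the one with the second functional assigns a -59.4 kcal/mol reaction energy at PBE0-D3(BJ)/def2-SVP//B3LYP-D3(BJ)/def2-SVP in the gas phase, in electronic energy, between the separate, relaxed molecules of the two sides. The third functional, on its two basis sets, assigns a -50.7 kcal/mol reaction energy at M06-2X/6-311+G(d,p)//B3LYP-D3(BJ)/def2-SVP in the gas phase, in electronic energy, between the separate, relaxed molecules of the two sides and a -49.2 kcal/mol reaction energy at M06-2X/def2-TZVP//B3LYP-D3(BJ)/def2-SVP in the gas phase, in electronic energy, between the separate, relaxed molecules of the two sides.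

There remains the distance of each barrier from the value at the geometry's own level, taken in the same order. For the change of basis set, from B3LYP-D3(BJ)/def2-SVP to B3LYP-D3(BJ)/6-31G(d)//B3LYP-D3(BJ)/def2-SVP the barrier, counted from the separated molecules, moves by 0.7 kcal/mol: the two values count as about the same; both barriers are in electronic energy in the gas phase. For the change of functional on the same basis set, from B3LYP-D3(BJ)/def2-SVP to PBE0-D3(BJ)/def2-SVP//B3LYP-D3(BJ)/def2-SVP the barrier, counted from the separated molecules, falls by 1.1 kcal/mol; both barriers are in electronic energy in the gas phase. With the third functional, from B3LYP-D3(BJ)/def2-SVP to M06-2X/6-311+G(d,p)//B3LYP-D3(BJ)/def2-SVP the barrier, counted from the separated molecules, rises by 5.1 kcal/mol; both barriers are in electronic energy in the gas phase. With that functional on its other basis set, from B3LYP-D3(BJ)/def2-SVP to M06-2X/def2-TZVP//B3LYP-D3(BJ)/def2-SVP the barrier, counted from the separated molecules, rises by 7.1 kcal/mol; both barriers are in electronic energy in the gas phase.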